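`C[C:3]1=[C:8](F)[CH2:7][N:5]=[N:1][CH2:2]1>>C[C:3]([C:8](F)=[CH2:7])=[CH2:2].[N:5]#[N:1]`

`C[C:3]1=[C:8](C(F)F)[CH2:7][N:5]=[N:1][CH2:2]1>>C[C:3]([C:8](C(F)F)=[CH2:7])=[CH2:2].[N:5]#[N:1]`

The two reactions drawn here belong to one class: read from left to right, each is a retro-Diels-Alder loss of dinitrogen from a 3,6-dihydropyridazine to a diene.

The single change between the two structures lies on C8: the fluoro member carries a fluorine atom there, the difluoromethyl member a difluoromethyl group. The rest of the drawing is common to both. Each reactant is a six-membered ring running C3, C8, C7, N5, N1, C2 and back to C3, with one carbon-carbon double bond, C3-C8, and one nitrogen-nitrogen double bond, N1-N5. C3 bears a methyl group; C2 and C7 are methylene carbons, each bonded to one ring nitrogen.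

Two bonds break in each reaction, C7-N5 and C2-N1, and the drawing shows no new bond between atoms previously apart. In the same step, C7-C8 rises to a double bond, C3-C2 rises to a double bond, N1-N5 rises to a triple bond, and C8-C3 drops to a single bond. The varied group stands on an atom that keeps all its bonded neighbours: C8 belongs to neither breaking bond, but it is directly bonded to C7, a carbon of C7-N5. From C2-N1 it stands further off, with C3 and C2 between. The products are dinitrogen, from N1 and N5, and an open-chain diene with methylene ends at C2 and C7, the methyl group on C3 and the varied group on C8.

Every barrier below is an electronic energy at B3LYP-D3(BJ)/def2-SVP; no lower barrier is named where the two lie within 1.0 kcal/mol; either member's barrier starts from the reactant at its lowest located minimum; no structure is optimised anew in the solvent model: the geometries are the gas-phase ones.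

The fluoro member comes to a barrier of 10.7 kcal/mol in the gas phase, the difluoromethyl member to one of 11.8 kcal/mol: the fluoro member has the lower one, by 1.1 kcal/mol.

In a conductor-like polarizable continuum model of acetonitrile the calculation gives 12.5 kcal/mol for the fluoro member and 14.3 kcal/mol for the difluoromethyl member: the fluoro member has the lower one, by 1.8 kcal/mol.

With the change of medium the fluoro member's barrier moves by +1.8 kcal/mol and the difluoromethyl member's by +2.5 kcal/mol; with its sign, as the difluoromethyl member's barrier less the fluoro member's, the gap reads +1.1 kcal/mol and then +1.8 kcal/mol: a move of 0.7 kcal/mol.

Taking the counted pairs of the class together, 315 pairs of 253 reactions, a single barrier moves by a median of 1.9 kcal/mol, the gap of a pair by a median of 0.4 kcal/mol, signs left aside; eight of ten gaps keep within 0.8 kcal/mol; where the gap is called in the gas phase, in 144 pairs, the order holds in the conductor-like model of acetonitrile in 124, turns in 1 and is too close to call in 19; this pair is among those counted.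

If a further pair of this class is in question, the gap in the gas phase stands for the gap in the conductor-like model of acetonitrile, give or take 0.8 kcal/mol in eight cases of ten; a barrier by itself moves by 1.9 kcal/mol in the median, at least twice as far as a gap (0.4 kcal/mol); these numbers are on the change of medium alone, not on how true the continuum model is.

The gap of this pair moves by 0.7 kcal/mol, which lies within the 0.8 kcal/mol of eight in ten; the pair's order holds: the fluoro member has the lower barrier in the gas phase and in the conductor-like model of acetonitrile.

How often such an estimate holds was counted on some computed cases of the class; for further cases it may hold less often.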